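`C[CH:3]([NH2:1])[NH2:7].[H]/[N:8]=[N:2]\[H]`

Let us start with the bookkeeping, and you can check it against the drawing as we go. Two bonds have to be made: N8-H1 forms and N2-N7 forms. Two bonds have to be given up: N1-H1 breaks and C3-N7 breaks. The whole reaction is `C[CH:3]([NH2:1])[NH2:7].[H]/[N:8]=[N:2]\[H]>>[H]/[N:1]=[CH:3]\C.[NH2:8][NH:2][NH2:7]`.

Who are the partners? One is `C[CH:3]([NH2:1])[NH2:7]`, a carbon atom C3 that carries a methyl group, a hydrogen and two amino groups, N1 and N7. The other is `[H]/[N:8]=[N:2]\[H]`, two nitrogen atoms, N8 and N2, joined by a double bond, each with one hydrogen. Look at what each side hands over. The amino nitrogen N7 leaves C3 and ends up on N2. The hydrogen H1 leaves N1 and ends up on N8. What remains of the first partner is `[H]/[N:1]=[CH:3]\C`, where C3-N1 rises to a double bond. The second partner becomes `[NH2:8][NH:2][NH2:7]`, a chain of three nitrogen atoms, in which N2-N8 drops to a single bond.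

Now count the atoms that take part: N1, H1, N8, N2, N7, C3, and back to N1. That is a ring of six atoms at the transition state.

So you have four questions to carry along the path. Where do the atoms stand at the reactant end of the stretch? Do the bonds change together or one after the other? Where does the transition state lie? And how high is it?

Two conventions, and then we walk. For the energies, energies are given in electronic energy at B3LYP-D3(BJ)/def2-SVP in the gas phase, unless something else is named, and a barrier is counted from the complex of the two partners. For the bonds, the bond orders are of Wiberg's kind, in the IAO basis.

Begin at the reactant end and look at the two contacts between the partners, H1 toward N8 and N7 toward N2, beside the two old bonds. The calculation gives that at 1% of the stretch of the path in which the bonds change the electronic energy at B3LYP-D3(BJ)/def2-SVP in the gas phase is 12.1 kcal/mol above the complex of the two partners, with N8-H1 at 1.95 Å (bond order 0.06), N2-N7 at 2.35 Å (0.09), N1-H1 at 1.02 Å (0.86), C3-N7 at 1.49 Å (0.96).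

What about the sequence of events in the ring? According to the calculation, along the path the bonds change in one stage. For the two new bonds, along the path N2-N7 and N8-H1 change together. And the hydrogen, as it leaves one nitrogen for the other? Here along the path N1-H1 and N8-H1 change together.

Where is the top? The calculation finds that the transition state lies at 52% of the stretch of the path in which the bonds change, and judged by how far the bond changes have come, the transition state is central. Which bond do you watch there? Watch the one from carbon to the departing amino group: N2-N7 is further along than C3-N7 at the transition state.

How high is that top? The calculation gives a 54.8 kcal/mol barrier in electronic energy above the complex of the two partners at B3LYP-D3(BJ)/def2-SVP in the gas phase. On the same geometry it gives a 63.0 kcal/mol barrier in electronic energy above the complex of the two partners at ωB97M-V/def2-TZVP//B3LYP-D3(BJ)/def2-SVP in the gas phase.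

Now go on to the product end and look at the same four distances again, this time with N7 on its new neighbour and the former H1 on N8. The calculation gives that at 99% of the stretch of the path in which the bonds change the electronic energy at B3LYP-D3(BJ)/def2-SVP in the gas phase is 26.2 kcal/mol above the complex of the two partners, with N8-H1 at 1.03 Å (bond order 0.83), N2-N7 at 1.44 Å (0.99), N1-H1 at 1.90 Å (0.08), C3-N7 at 2.33 Å (0.10).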